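`CO/[CH:6]=[CH:8]/[CH:4]=[CH2:3].C/[CH:7]=[CH:9]/[N+](=O)[O-]`

Student: When the cyano group on C9 is replaced by a nitro group, what changes in this ring-forming step?

Tutor: Begin with the ring of six reacting atoms: C3, C4, C8, C6, C9 and C7. The diene `[CH2:3]=[CH:4]/[CH:8]=[CH:6]/OC` supplies C3, C4, C8 and C6, with a methoxy group on C6. The alkene supplies C7, which carries a methyl group, and C9, which carries the group we vary: `C/[CH:7]=[CH:9]/[N+](=O)[O-]` in the nitro member and `C/[CH:7]=[CH:9]/C#N` in the cyano member. C3-C7 and C6-C9 form as new bonds. C4-C8 rises to a double bond, while C3-C4, C8-C6 and C7-C9 each drop to a single bond. The change sits on an atom that gains a bond, at one end of the new C6-C9 bond, and C7, an end of the other new bond, is its neighbour.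

That leaves two open questions. What does the swap do to the barrier, and what does it do to the transition state?

Throughout, energies are given in electronic energy at ωB97M-V/def2-TZVP//B3LYP-D3(BJ)/def2-SVP in the gas phase, unless something else is named, and a barrier is counted from the separated molecules. Each member's transition state is the endo one; the exo paths are not compared here. The calculation finds that from the cyano member to the nitro member the barrier in electronic energy above the separated molecules at ωB97M-V/def2-TZVP//B3LYP-D3(BJ)/def2-SVP in the gas phase goes down by 5.5 kcal/mol, from 19.9 kcal/mol to 14.4 kcal/mol.

Now the transition states, and here by bond order is meant the Wiberg bond order in the IAO basis, by charge the IAO charge, at B3LYP-D3(BJ)/def2-SVP. Take each new bond in turn, beginning with the one that touches the change. C6-C9 joins the varied carbon to the diene carbon with the methoxy group, and C3-C7 joins the methylene end of the diene to the carbon with the methyl group. Which of these has moved further in each member? At the transition state of the nitro member, C3-C7 is further along than C6-C9, and at the transition state of the cyano member, C6-C9 is less advanced than C3-C7.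

How evenly do the two new bonds change? The synchronicity at the transition state of the nitro member, 0.49, is smaller than that at the transition state of the cyano member, 0.67.

Next, go to C9 itself, the atom that carries the varied group. What charge sits there in each member? In the computed structures, the charge on C9 at the transition state of the cyano member, -0.25 e, is more negative than that at the transition state of the nitro member, -0.16 e.

Then look across the rest of the ring. The two members are about the same in the mean share of their change in bond order that the two forming bonds have made, the charge on C3, the charge on C6 and the charge on C7, all at the transition state.

Where along the path do these saddle points stand? The transition state is early in both members.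

And where does the step end, once `CO[C@H]1C=CC[C@H](C)[C@H]1[N+](=O)[O-]` or `CO[C@@H]1C=CC[C@@H](C)[C@@H]1C#N` has formed? The reaction energy in electronic energy between the separate, relaxed molecules of the two sides at ωB97M-V/def2-TZVP//B3LYP-D3(BJ)/def2-SVP in the gas phase for the nitro member, -41.8 kcal/mol, is lower than that for the cyano member, -40.0 kcal/mol.

The method used for the geometries also gives barriers of its own, and there the barrier in electronic energy above the separated molecules at B3LYP-D3(BJ)/def2-SVP in the gas phase for the cyano member, 13.3 kcal/mol, is higher than that for the nitro member, 6.4 kcal/mol.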